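`[H]/N=[CH:2]\[C:4](=C)[N:7](N)[NH2:9]`

Two amino groups sit on N7, and one of them is N9. N7 is bonded to C4, which also bears a methylene end through a double bond. C4 is joined to C2, the carbon of an imine group. N9 therefore lies two bonds from C4 and three bonds from C2, counted through N7 and C4. The reaction as drawn is `[H]/N=[CH:2]\[C:4](=C)[N:7](N)[NH2:9]>>C=[C:4]=[N:7]N.[H]/N=[CH:2]\[NH2:9]`.

N9-C2 forms, C4-C2 and N7-N9 break, and N7-C4 rises to a double bond. Two molecules leave the step: one holds the methylene carbon, C4 and N7, and the other holds C2 and N9. The reacting atoms C2, C4, N7 and N9 form a ring of four atoms at the transition state.

What could be foreseen from these structures alone? The forecaster reasoned that the lone pair of N9 would reach for the electrophilic imine carbon C2. As that bond built up, N7-N9 should weaken, and the lone pair on N7 should then push into C4. The forecaster concluded that N9-C2 would lead and that N7-N9 would follow. The forecaster assumed that C4-C2 would give way past the saddle point. The transition state should be central. The path should run in two stages, first the nitrogen migration and then the carbon-carbon fragmentation. The forecaster argued that the ring of four atoms would be geometrically cramped and that this would set the height of the barrier.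

What follows is electronic energy at B3LYP-D3(BJ)/def2-SVP in the gas phase wherever nothing else is named, with each barrier counted from the minimum at the reactant end of the path. Throughout, by bond order is meant the Wiberg bond order in the IAO basis, by charge the IAO charge.

The three bonds to look at on the way up are N9-C2, C4-C2 and N7-N9. 24% into the stretch of the path in which the bonds change, the electronic energy at B3LYP-D3(BJ)/def2-SVP in the gas phase stands at 53.4 kcal/mol above the minimum at the reactant end of the path; N9-C2 is 1.91 Å long (bond order 0.31), C4-C2 is 1.52 Å long (0.96), N7-N9 is 1.82 Å long (0.74).

Where does the transition state lie? The transition state comes at 36% of the stretch of the path in which the bonds change. The blind forecast that the transition state would be central does not hold: the three forming and breaking bonds have made 38% of their change in bond order at the transition state, on average: by that measure (under 40% early, over 60% late) it is early; where it lies on the way, in per cent of the stretch, is another measure.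

How high is the saddle point? The calculation gives a barrier of 70.0 kcal/mol in electronic energy above the minimum at the reactant end of the path at ωB97M-V/def2-TZVP//B3LYP-D3(BJ)/def2-SVP in the gas phase. Beside it stands a barrier of 64.0 kcal/mol in electronic energy above the minimum at the reactant end of the path at B3LYP-D3(BJ)/def2-SVP in the gas phase. The blind forecast of 34.0 kcal/mol for the barrier in electronic energy above the minimum at the reactant end of the path at B3LYP-D3(BJ)/def2-SVP in the gas phase lies 30.0 kcal/mol under the calculated value.

Do the bonds change together or one after the other? Along the path N9-C2 changes before C4-C2, and along the path C4-C2 lags behind N7-N9. In figures, N9-C2 reaches half of its change at 36% of the stretch of the path in which the bonds change, N7-N9 reaches half of its change at 36% of that stretch, and C4-C2 reaches half of its change at 66% of that stretch. On the sequence of the pair N9-C2 and N7-N9: the blind forecast that N9-C2 would change before N7-N9 along the path stays open: the calculation does not settle it. As for the shape of the path, the forecast that the path would run in two stages does not hold: the path has a single stage.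

The bond to watch further on is C4-C2, with N7-N9 beside it. 76% into the stretch of the path in which the bonds change, the electronic energy at B3LYP-D3(BJ)/def2-SVP in the gas phase stands at 32.6 kcal/mol above the minimum at the reactant end of the path; N9-C2 is 1.45 Å long (bond order 1.00), C4-C2 is 2.01 Å long (0.27), N7-N9 is 2.52 Å long (0.02).

At 76% of that stretch the path is not yet at its end: the energy there lies 39.0 kcal/mol above the minimum at the product end of the path. The step has a -6.4 kcal/mol reaction energy in electronic energy between the minima at the two ends of the path at B3LYP-D3(BJ)/def2-SVP in the gas phase.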